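Which of the two ring closures open to `C=[N+](C)[N-]C(C)=O` and `CC#CCO` has the lower barrier, and by how much?

In `CC(=O)[N-:1][N+:2](C)=[CH2:4]`, N1 carries the acetyl group and the formal negative charge. Its neighbour N2 carries a methyl group and the formal positive charge, and N2 is double-bonded to the methylene carbon C4. In `C[C:3]#[C:6]CO`, C3 and C6 are joined by the triple bond; C3 carries a methyl group and C6 a hydroxymethyl group. Each product holds a five-membered ring with its two nitrogen atoms side by side.

The fork lies in which alkyne carbon goes to which end of the other molecule. Path 2 is `CC(=O)[N-:1][N+:2](C)=[CH2:4].C[C:3]#[C:6]CO>>CC(=O)[N:1]1[N:2](C)[CH2:4][C:6](CO)=[C:3]1C`: C4-C6 forms, N1-C3 forms, and the product is `CC(=O)N1C(C)=C(CO)CN1C`. Path 1 is `CC(=O)[N-:1][N+:2](C)=[CH2:4].C[C:3]#[C:6]CO>>CC(=O)[N:1]1[N:2](C)[CH2:4][C:3](C)=[C:6]1CO`: C4-C3 forms, N1-C6 forms, and the product is `CC(=O)[N:1]1[C:6](CO)=[C:3](C)[CH2:4][N:2]1C`, with the hydroxymethyl group on the ring carbon bonded to N1. On both paths C4-N2 drops to a single bond and C3-C6 drops to a double bond.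

The forecaster reasoned that the alkyne was only mildly unsymmetrical and that the two paths should lie close together. It thought that C4 would act as the electrophilic end and N1 as the nucleophilic end. The methyl group on C3 should donate slightly, and the hydroxymethyl group on C6 should withdraw slightly by induction. The forecaster inferred that C3 would be the alkyne carbon better matched to C4, but it probably mistook the polarity, as these groups tend to make C6 the electron-richer carbon. On the forecaster's premise, pairing the supposedly electron-poorer C6 with C4 should cost a little on path 2. The forecaster argued that a second factor would point the same way. On path 1 the hydroxyl hydrogen could reach the acetyl oxygen and steady the approach. No such acceptor should be available on path 2. The forecaster expected that path 1 would have the lower barrier, and it judged that the gap would be slight.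

Barriers are counted from the separated molecules; unless something else is named they are given in electronic energy, in the gas phase, at ωB97M-V/def2-TZVP//B3LYP-D3(BJ)/def2-SVP. As to the two barriers, the blind forecast that path 1 would have the lower barrier holds: the barrier in electronic energy above the separated molecules at ωB97M-V/def2-TZVP//B3LYP-D3(BJ)/def2-SVP in the gas phase on path 1, 6.8 kcal/mol, is lower than that on path 2, 13.8 kcal/mol. The blind forecast of 1.5 kcal/mol for the gap by which path 1 would lie below the other, both barriers taken in electronic energy above the separated molecules at ωB97M-V/def2-TZVP//B3LYP-D3(BJ)/def2-SVP in the gas phase, came out 5.5 kcal/mol too small.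

Now the transition states. By bond order is meant the Wiberg bond order in the IAO basis, at B3LYP-D3(BJ)/def2-SVP. The optimised structure of the first saddle point has C4-C6 at 2.17 Å and N1-C3 at 2.43 Å at the transition state of path 2. In bond order, C4-C6 has covered 32% of the way to its product bond order, and N1-C3 has covered 20% of the way to its product bond order.

The second saddle point shows C4-C3 at 2.05 Å and N1-C6 at 2.49 Å at the transition state of path 1. Here C4-C3 has covered 41% of the way to its product bond order, and N1-C6 has covered 18% of the way to its product bond order. C4-C3 is further along than N1-C6 at the transition state of path 1. As for their place along the reaction coordinate, the transition state is early in both paths.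

Back to the question as posed: the barrier in electronic energy above the separated molecules at ωB97M-V/def2-TZVP//B3LYP-D3(BJ)/def2-SVP in the gas phase of path 2 lies 7.0 kcal/mol above that of path 1. Path 1 is favoured over path 2, of the paths computed.

The two products can be set side by side as well: the reaction energy in electronic energy between the separate, relaxed molecules of the two sides at ωB97M-V/def2-TZVP//B3LYP-D3(BJ)/def2-SVP in the gas phase on path 1, -67.1 kcal/mol, is lower than that on path 2, -63.3 kcal/mol. Finally, the barrier in electronic energy above the separated molecules at B3LYP-D3(BJ)/def2-SVP in the gas phase on path 1, -0.5 kcal/mol, is lower than that on path 2, 8.5 kcal/mol.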